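`CN1C[C:1](=O)[CH:3]2[NH:7][CH:9]12`

In the reactant a carbonyl carbon, C1, stands next to a three-membered ring of C3, N7 and C9, and the step is drawn as `CN1C[C:1](=O)[CH:3]2[NH:7][CH:9]12>>CN1C[C:1](=O)[NH:7][CH:3]=[CH:9]1`. This step is classed by the bonds that change in it: a carbon-nitrogen bond forms, a carbon-carbon bond breaks, a carbon-nitrogen bond breaks and a carbon-carbon single bond becomes a double bond; the other members are steps that start from one molecule, taken from two public data sets and computed anew, that share this pattern. The sorting looks at the changing bonds and at which of them share an atom, at nothing beyond in the molecule; the members hold up to 10 non-hydrogen atoms.

What is the reactant, `CN1C[C:1](=O)[CH:3]2[NH:7][CH:9]21`? It is a bicycle of two rings. A five-membered ring runs from the nitrogen with the methyl group through a methylene carbon to C1, then on to C3 and C9 and back to that nitrogen. The three-membered ring shares the C3-C9 edge with it.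

What sits on each reacting atom? C1 bears the carbonyl oxygen and the methylene carbon. C3 bears one hydrogen and is bonded to C1. C9 bears one hydrogen and the nitrogen with the methyl group. N7 bears one hydrogen and has no other substituent.

Which bonds change, and between which atoms? N7-C1 forms, joining the nitrogen of the small ring to the carbonyl carbon. C1-C3 breaks, and N7-C9 breaks. C3-C9 rises to a double bond. At the saddle point C1, C3, C9 and N7 make up a ring of four atoms.

What is new in the product, `CN1[CH:9]=[CH:3][NH:7][C:1](=O)C1`? It has a single six-membered ring, which holds an amide unit of C1 and N7 and a double bond between C3 and C9.

Both barriers count from the minimum at the reactant end of the path, at B3LYP-D3(BJ)/def2-SVP, with geometries and harmonic frequencies of that level, as an ideal gas at 298.15 K and 1 atm; in this class one molecule passes through the saddle point. To reach a free energy of activation the electronic barrier is corrected for zero-point energy, for thermal enthalpy and, through minus the temperature times its change, for entropy. -2.3 kcal/mol: that is the correction of this step, whose barrier is 43.7 kcal/mol in electronic energy and 41.4 kcal/mol in free energy. -0.3 kcal/mol is the entropy term by itself: translation and nearly all rotation of the single molecule carry through to the saddle point unchanged. Over 387 counted steps of the class: a median correction of -1.9 kcal/mol, -3.4 kcal/mol to -0.8 kcal/mol for four in five; this step's correction lies inside that range. On a further step of the class take 1.9 kcal/mol off the electronic barrier and keep a margin of 1.5 kcal/mol: that held in at least four of five counted steps. Applied here the rule yields 41.8 kcal/mol, the calculation 41.4 kcal/mol; that leaves 0.4 kcal/mol, which is inside the margin.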